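What do the drawn structures tell before any energy is asked for? In `[CH:6]#[N+:2][CH2-:9]` the nitrogen N2 stands between two carbon ends: C6, which bears one hydrogen, and the methylene carbon C9, which carries the formal negative charge, while N2 carries the positive one. In `CO/[CH:4]=[CH:8]/[N+](=O)[O-]` the double bond C8-C4 has a methoxy group on C4 and a nitro group on C8, on opposite sides of that bond.

Which bonds must change to reach `CO[C@H:4]1[CH2:9][N:2]=[CH:6][C@@H:8]1[N+](=O)[O-]`? C6-C8 forms and C9-C4 forms. Two new bonds join the three-atom unit to the two alkene carbons, so a five-membered ring closes. C8-C4 drops to a single bond, and the C6-N2 triple bond drops to a double bond. In the ring the methoxy group stays on C4 and the nitro group on C8, and both carbons are now stereocentres.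

How high is the saddle point of this step, and how much does the answer depend on the level that is asked? Before a value means anything, its conventions have to be fixed: energies are given in electronic energy at B3LYP-D3(BJ)/def2-SVP in the gas phase, unless something else is named, and a barrier is counted from the separated molecules. The saddle point and the minima on both sides were optimised there, and every other level is a single point on those structures.

With that settled, the geometry's own level comes first, and the step has a 4.5 kcal/mol barrier in electronic energy above the separated molecules at B3LYP-D3(BJ)/def2-SVP in the gas phase. What lies on the far side? The ring closure comes with a reaction energy of -63.3 kcal/mol in electronic energy between the separate, relaxed molecules of the two sides at B3LYP-D3(BJ)/def2-SVP in the gas phase.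

What does a second level say of the same structures? The single points yield a 3.5 kcal/mol barrier in electronic energy above the separated molecules at M06-2X/6-31G(d)//B3LYP-D3(BJ)/def2-SVP in the gas phase. Set against the geometry's own level, in electronic energy in the gas phase, the change from B3LYP-D3(BJ)/def2-SVP to M06-2X/6-31G(d)//B3LYP-D3(BJ)/def2-SVP moves the barrier, counted from the separated molecules, by 1.0 kcal/mol, which counts as about the same. For the product side the same level has a reaction energy of -73.7 kcal/mol in electronic energy between the separate, relaxed molecules of the two sides at M06-2X/6-31G(d)//B3LYP-D3(BJ)/def2-SVP in the gas phase.

And the third level? Here the calculation finds a 4.7 kcal/mol barrier in electronic energy above the separated molecules at PBE0-D3(BJ)/def2-TZVP//B3LYP-D3(BJ)/def2-SVP in the gas phase. Its product side is given by a reaction energy of -69.5 kcal/mol in electronic energy between the separate, relaxed molecules of the two sides at PBE0-D3(BJ)/def2-TZVP//B3LYP-D3(BJ)/def2-SVP in the gas phase. As for the barrier's shift, in electronic energy in the gas phase, the change from B3LYP-D3(BJ)/def2-SVP to PBE0-D3(BJ)/def2-TZVP//B3LYP-D3(BJ)/def2-SVP moves the barrier, counted from the separated molecules, by 0.1 kcal/mol, which counts as about the same.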